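`NC1[CH2:7][CH:6]1[OH:8].N[CH:9]=[CH2:1]>>NC([CH2:7][CH:9](N)[CH3:1])[CH:6]=[O:8]`

Between the oxygen-hydrogen bond of the hydroxyl group and the ring carbon-carbon bond beside it, which has come furthest at the transition state?

As drawn, a cyclopropane ring bearing an amino group and a hydroxyl group meets an alkene bearing an amino group, and the product is an open-chain aldehyde with two amino groups. C1-H8 and C9-C7 form; O8-H8 and C7-C6 break.

By name, partner A is `NC1[CH2:7][CH:6]1[OH:8]`, which bears H8, C6, C7 and O8, and partner B is `[CH2:1]=[CH:9]N`, which bears C1 and C9. For these two molecules, the reactant end of the path is one complex in which the two partners lie side by side.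

Bond by bond, the Wiberg order (IAO basis, at B3LYP-D3(BJ)/def2-SVP) at the reactant end of the path, then at the transition state, then at the product end: C1-H8 0.04, 0.70, 0.96; C9-C7 0.00, 0.25, 0.98; O8-H8 0.81, 0.20, 0.00; C7-C6 0.96, 0.60, 0.01; C6-O8 1.01, 1.39, 1.93; C9-C1 1.77, 1.19, 1.01.

O8-H8 is the bond of the hydroxyl group, and C9-C7 joins the amino-bearing alkene carbon to the ring methylene group: of the bonds that form or break, O8-H8, which breaks, has come furthest at the transition state, 75% of its change in bond order, and C9-C7, which forms, least, 25%.

Again reactant end, transition state, product end of the path: the named atoms' IAO charges, at B3LYP-D3(BJ)/def2-SVP, in e: H8 0.33, 0.22, 0.13; O8 -0.53, -0.54, -0.38; C6 0.08, 0.16, 0.27; C7 -0.31, -0.35, -0.25; C9 0.01, 0.08, 0.03; C1 -0.42, -0.43, -0.39.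

H8 is the hydroxyl hydrogen, drawn on the methyl group of the product, and the largest shift toward negative charge among the named atoms on the way to the transition state is H8's: 0.11 e.

C1 and C9 are the two alkene carbons, and partner B as a whole bears a net charge of +0.22 e at the transition state: it has given up that much negative charge to the other partner.

Of the whole shift in charge on the named atoms the larger part lies after the transition state.

The Wiberg orders of an atom's own changing bonds, summed at the reactant end of the path, then at the transition state, then at the product end: H8 (C1-H8 and O8-H8): 0.85, 0.90, 0.96, with a value at the transition state that is neither its lowest nor its highest by as much as 0.10.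

For the six-membered ring of reacting atoms at the transition state, the calculation gives a 37.1 kcal/mol barrier in electronic energy above the separated molecules at ωB97M-V/def2-TZVP//B3LYP-D3(BJ)/def2-SVP in the gas phase.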